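`Fc1ccc([C:6]#[N+:3][O-:7])cc1.C/[CH:1]=[CH:5]/C>>C[C@@H:1]1[C:6](c2ccc(F)cc2)=[N:3][O:7][C@H:5]1C`

`Fc1ccc([C:6]#[N+:3][O-:7])cc1.C/[CH:1]=[CH:5]/C(F)(F)F>>C[C@@H:1]1[C:6](c2ccc(F)cc2)=[N:3][O:7][C@H:5]1C(F)(F)F`

The pair shown is made of two reactions of a single class: from left to right as drawn, a 1,3-dipolar cycloaddition of a nitrile oxide to an alkene each time.

The single change: the methyl member has a methyl group on C5 where the trifluoromethyl member has a trifluoromethyl group. Left-hand side, each reaction: two molecules. One is the nitrile oxide, identical in both members, a chain C6, N3, O7 with a fluorophenyl ring on C6, a formal plus charge on N3 and a formal minus charge on O7. The other is the alkene, C1 and C5 joined by a double bond, C1 carrying a methyl group in each case. Right-hand side, each reaction: one neutral molecule with a five-membered ring of C1, C6, N3, O7 and C5, in that order. New on the right, for both members: C6-C1 forms and O7-C5 forms, and those two bonds close the ring. C6-N3 is drawn triple on the left and double on the right. C1-C5 drops to a single bond. Gone on the right are the two formal charges on N3 and O7; no bond between two atoms disappears altogether. On each side the changed group is bonded directly to C5, an atom whose bonds change: on the left C5 is one end of the alkene double bond, on the right a ring carbon bonded to O7.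

At neither level is a structure relaxed again: reactants and products stand as optimised at B3LYP-D3(BJ)/def2-SVP; lower means further towards the negative; at 1.0 kcal/mol or less apart, two reaction energies are too close to call; a reaction energy is, for both members, the difference between the separate, relaxed molecules of the two sides, left-hand side subtracted from right-hand side; gas phase and electronic energy are common to the four reaction energies.

At B3LYP/def2-SVP the reaction energy of the methyl member is -36.3 kcal/mol and that of the trifluoromethyl member -34.0 kcal/mol; the difference comes to 2.3 kcal/mol, and the lower value belongs to the methyl member.

Taken at B3LYP-D3(BJ)/def2-SVP, the reaction energy is -44.3 kcal/mol in the methyl member's case and -42.3 kcal/mol in the trifluoromethyl member's; the methyl member's reaction energy is the lower of the two, by 2.0 kcal/mol.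

The difference, the trifluoromethyl member's reaction energy less the methyl member's, is what a formal exchange would cost or give: the trifluoromethyl member's reaction forwards together with the methyl member's backwards.

As the level changes, the methyl member's reaction energy shifts by -8.0 kcal/mol, the trifluoromethyl member's by -8.3 kcal/mol; that takes the difference from +2.3 kcal/mol to +2.0 kcal/mol: a change of 0.3 kcal/mol.

From 961 reactions of this class 865 pairs were formed and counted: by size, reaction energies shift by 7.4 kcal/mol in the median and differences change by 0.6 kcal/mol; eight in ten differences change by no more than 1.3 kcal/mol; 597 pairs can be ranked at B3LYP/def2-SVP, and at B3LYP-D3(BJ)/def2-SVP the ranking is unchanged in 528, reversed in 8 and lost, as too close, in 61; that count includes this pair.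

On a further pair from this class, estimate the difference at B3LYP-D3(BJ)/def2-SVP by the one at B3LYP/def2-SVP; eight times out of ten the two lie within 1.3 kcal/mol; in 528 of the 597 ranked pairs the lower member stays the same; single reaction energies are shifted at least twice as much, 7.4 kcal/mol against 0.6 kcal/mol in the median; the accuracy of either level is not what these counts test.

For this pair the rule is off by 0.3 kcal/mol, a miss within the 1.3 kcal/mol that covers eight pairs in ten; at B3LYP/def2-SVP as at B3LYP-D3(BJ)/def2-SVP, the lower reaction energy belongs to the methyl member.

How often such an estimate holds was counted on some computed cases of the class; for further cases it may hold less often.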